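Along the path of `OC(C[CH:5]([OH:8])[CH3:4])[CH:7]=[CH2:3]>>OC(C[CH:5]=[O:8])[CH:7]([CH3:3])[CH3:4]`, how do the bonds change, where does the transition state lie, and how high is the barrier?

At the reactant end of the path, with every bond as drawn, the molecule is `[CH2:3]=[CH:7]C(O)C[CH:5]([CH3:4])[OH:8]`. C5 carries the hydroxyl group O8-H8 and the methyl carbon C4. From C5 the chain runs through a methylene group to a carbon with a second hydroxyl group, and that carbon is bonded to C7. C7 is doubly bonded to the terminal carbon C3.

At the product end stands `[CH3:3][CH:7]([CH3:4])C(O)C[CH:5]=[O:8]`. There C5 is an aldehyde carbon, and C7 carries C3 and C4 as two methyl groups.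

Reading one structure against the other, two bonds form, C3-H8 and C4-C7, and two break, O8-H8 and C5-C4. C5-O8 rises to a double bond, and C7-C3 drops to a single bond. H8 is bonded to O8 in the one structure and to C3 in the other. C4 is bonded to C5 in the one and to C7 in the other. At the transition state, the reacting atoms C3, H8, O8, C5, C4 and C7 form a ring.

Bond orders are Wiberg bond orders in the IAO basis and charges are IAO charges. Of the energies, unless something else is named, an energy here is an electronic energy at B3LYP-D3(BJ)/def2-SVP in the gas phase, and a barrier is counted from the minimum at the reactant end of the path.

H8 and C4 are the atoms to follow, and the four bonds they take part in are C3-H8, C4-C7, O8-H8 and C5-C4. 2% into the stretch of the path in which the bonds change, the electronic energy at B3LYP-D3(BJ)/def2-SVP in the gas phase stands at 36.1 kcal/mol above the minimum at the reactant end of the path; C3-H8 is 1.82 Å long (bond order 0.06), C4-C7 is 2.46 Å long (0.03), O8-H8 is 0.96 Å long (0.80), C5-C4 is 1.76 Å long (0.93).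

Where does the transition state lie? The transition state lies at 42% of the stretch of the path in which the bonds change.

What do the four bonds look like at that point? 42% into the stretch of the path in which the bonds change, the electronic energy at B3LYP-D3(BJ)/def2-SVP in the gas phase stands at 81.3 kcal/mol above the minimum at the reactant end of the path; C3-H8 is 1.24 Å long (bond order 0.59), C4-C7 is 2.29 Å long (0.35), O8-H8 is 1.42 Å long (0.29), C5-C4 is 2.03 Å long (0.53).

How high is the barrier? The calculation gives an 81.3 kcal/mol barrier in electronic energy above the minimum at the reactant end of the path at B3LYP-D3(BJ)/def2-SVP in the gas phase. Beside it stands an 88.0 kcal/mol barrier in electronic energy above the minimum at the reactant end of the path at ωB97M-V/def2-TZVP//B3LYP-D3(BJ)/def2-SVP in the gas phase.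

How far have the bond changes come at the transition state? Judged by how far the bond changes have come at the transition state, 52% on average (under 40% early, over 60% late), the transition state is central; the per cent of the stretch says where it lies on the way, which is another measure. Along the whole of it, the path runs in one stage.

On the product side of the transition state, C3-H8 and C4-C7 are the new bonds to watch, with O8-H8 and C5-C4 beside them. Then, for the same four bonds, 76% into the stretch of the path in which the bonds change, the electronic energy at B3LYP-D3(BJ)/def2-SVP in the gas phase stands at 56.4 kcal/mol above the minimum at the reactant end of the path; C3-H8 is 1.10 Å long (bond order 0.88), C4-C7 is 2.07 Å long (0.82), O8-H8 is 1.77 Å long (0.06), C5-C4 is 2.27 Å long (0.13).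

The point at 76% of that stretch is not the path's end: its energy stands 71.3 kcal/mol above the minimum at the product end of the path. Overall the calculation finds a reaction energy of -14.9 kcal/mol in electronic energy between the minima at the two ends of the path at B3LYP-D3(BJ)/def2-SVP in the gas phase.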